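Groups at the reacting atoms, read straight off the drawing: `C[C:4](C)=[C:8]=O.C[C:6]#[C:3]Br>>C[C:4]1(C)[C:8](=O)[C:3](Br)=[C:6]1C`. The step drawn here, read from left to right, is a [2+2] cycloaddition of a ketene with an alkyne to a cyclobutenone.

On the left stands the ketene, `C[C:4](C)=[C:8]=O`. C4 carries two methyl groups and is double-bonded to C8. C8 is double-bonded to C4 and to an oxygen, and it carries no other group. The alkyne, `C[C:6]#[C:3]Br`, has its two carbons joined by the triple bond C3-C6. C3 carries the bromine and C6 carries a methyl group, so each alkyne carbon holds one substituent and the two ends differ. None of the four labelled carbons carries a hydrogen.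

The labels say which end goes with which. C4, the carbon with the two methyl groups, joins C6, the alkyne carbon with the methyl group. C8, the carbon with the oxygen, joins C3, the carbon with the bromine. The other pairing, C4 with C3 and C8 with C6, is not the one drawn here.

Two bonds form: C4-C6 and C8-C3. C4-C8 drops to a single bond. C3-C6 drops to a double bond. No bond breaks and no atom leaves, so the product holds every atom of both molecules. The carbon-oxygen double bond at C8 stays as drawn, and the bromine and all three methyl groups stay on the carbons that carried them.

New in the product, `C[C:6]1=[C:3](Br)[C:8](=O)[C:4]1(C)C`, is a four-membered ring through C4, C6, C3 and C8. In that ring, C8 is a ketone carbon between C4 and C3, and C4 now bears four single bonds.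

In this class two molecules meet at the saddle point; level, geometries and harmonic frequencies: B3LYP-D3(BJ)/def2-SVP; ideal gases, 298.15 K, 1 atm each; barriers count from the separated molecules. Added here are the changes in zero-point energy and thermal enthalpy and the entropy term, which is minus the temperature times the change in entropy. The barrier goes from 19.3 kcal/mol in electronic energy to 29.8 kcal/mol in free energy: by +10.5 kcal/mol. The entropy term alone comes to +10.8 kcal/mol: at the saddle point two molecules move as one unit, and free motion has turned into vibration. Four in five of 70 counted reactions of the class show a correction from +10.2 kcal/mol to +13.6 kcal/mol, median +11.9 kcal/mol; here it lies inside that range. For a further reaction of the class: its electronic barrier plus 11.9 kcal/mol, margin 1.7 kcal/mol: enough in at least four of five counted reactions. 19.3 kcal/mol plus 11.9 kcal/mol makes 31.2 kcal/mol; computed: 29.8 kcal/mol; the gap, 1.4 kcal/mol, lies inside the margin.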